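A: The reactant `[CH3:7]/[CH:3]=[C:2](/N)[CH:6]([CH3:9])O` carries an amino group on C2 and a hydroxyl group on C6. C6 also bears the methyl carbon C9 and one hydrogen. C3 bears the methyl carbon C7 and one hydrogen.

B: So the double bond lies between C2 and C3, with C6 beside it on one end and C7 beside it on the other?

A: Yes, and C2 carries no hydrogen. Drawn with its labels, the step is `N/[C:2](=[CH:3]/[CH3:7])[CH:6](O)[CH3:9]>>N/[C:2]([CH:3]=[CH2:7])=[CH:6]\O.[CH4:9]`.

B: H7 sits on C7 in the reactant and on C9 in the methane. Which bonds change?

A: C9-H7 forms, C7-H7 breaks and C6-C9 breaks. C7-C3 rises to a double bond, C2-C3 drops to a single bond and C6-C2 rises to a double bond. Out come `[CH2:7]=[CH:3]/[C:2](N)=[CH:6]/O` and `[CH4:9]`. At the transition state the reacting atoms form a ring of six atoms: H7, C7, C3, C2, C6 and C9.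

B: So the carbon chain C7, C3, C2, C6 stays in one piece?

A: It does. C9 leaves that chain and takes H7 along, while C6 keeps its hydroxyl group and C2 keeps its amino group.

B: What would someone expect who had only these structures in hand?

A: The forecaster judged the step very demanding. The forecaster reasoned that a single bond to a methyl group must be severed, and mistook that bond for an unactivated one, though it is allylic. It reasoned that the hydrogen goes to a carbon acceptor, so the departing methyl would have to develop radical or carbanionic character. The amino and hydroxyl groups should help only modestly. From all this it guessed a figure for the barrier.

B: And the sequence?

A: The forecaster reasoned that the heavy-atom bond must loosen first. C6-C9 would change before C7-H7, and the hydrogen should still be closer to C7 at the transition state. That lag and the cost of expelling methane should make the transition state late. The path was expected to run in two stages, with carbon-carbon cleavage preceding delivery of the hydrogen.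

B: Then let us walk the path. What are the terms?

A: Energies are given in electronic energy at B3LYP-D3(BJ)/def2-SVP in the gas phase, unless something else is named, and a barrier is counted from the minimum at the reactant end of the path. For the bonds, the bond orders are of Wiberg's kind, in the IAO basis and the charges are IAO charges.

B: Six bonds change. Which do we track?

A: Three of them: C9-H7, C7-H7 and C6-C9. These are the bonds that move H7 and detach C9 from the chain.

B: Where do those atoms stand on the way up?

A: For these atoms, at 4% of the stretch of the path in which the bonds change the electronic energy at B3LYP-D3(BJ)/def2-SVP in the gas phase is 31.2 kcal/mol above the minimum at the reactant end of the path, with C9-H7 at 2.09 Å (bond order 0.02), C7-H7 at 1.09 Å (0.93), C6-C9 at 1.90 Å (0.87).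

B: How high does the path go?

A: The calculation finds a barrier in electronic energy above the minimum at the reactant end of the path at B3LYP-D3(BJ)/def2-SVP in the gas phase that comes to 68.9 kcal/mol. Beside it stands a barrier in electronic energy above the minimum at the reactant end of the path at ωB97M-V/def2-TZVP//B3LYP-D3(BJ)/def2-SVP in the gas phase that comes to 77.7 kcal/mol. As to the height, the blind forecast of 68.0 kcal/mol for the barrier in electronic energy above the minimum at the reactant end of the path at B3LYP-D3(BJ)/def2-SVP in the gas phase was 0.9 kcal/mol too low, which counts as a hit.

B: Where on the path is that summit?

A: The transition state comes at 65% of the stretch of the path in which the bonds change.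

B: And the atoms up there?

A: Take the same three bonds at the summit: at 65% of the stretch of the path in which the bonds change the electronic energy at B3LYP-D3(BJ)/def2-SVP in the gas phase is 68.9 kcal/mol above the minimum at the reactant end of the path, with C9-H7 at 1.52 Å (bond order 0.38), C7-H7 at 1.29 Å (0.57), C6-C9 at 2.40 Å (0.35). At the transition state, C7-H7 and C9-H7 are about equally far along, and C6-C9 is further along than C7-H7 at the transition state. The blind forecast that the transition state would be late does not hold: judged by how far the bond changes have come, the transition state is central.

B: Do the bonds change together or one after the other?

A: Go through them bond by bond. C6-C9 reaches half of its change at 56% of the stretch of the path in which the bonds change; C7-H7 reaches half of its change at 68% of that stretch; C9-H7 reaches half of its change at 69% of that stretch. For the sequence, the blind forecast that C6-C9 would change before C7-H7 along the path has the numbers leaning in its favour: they put C6-C9 ahead, though not by enough on every measure for a firm call. The forecast that the path would run in two stages does not hold: along the path the bonds change in one stage.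

B: What do the same atoms look like down the other side of the summit?

A: One more look at H7 and its neighbours. There, at 98% of the stretch of the path in which the bonds change the electronic energy at B3LYP-D3(BJ)/def2-SVP in the gas phase is 39.4 kcal/mol above the minimum at the reactant end of the path, with C9-H7 at 1.09 Å (bond order 0.91), C7-H7 at 1.86 Å (0.06), C6-C9 at 2.57 Å (0.03). At 98% of that stretch the path is not yet at its end: the energy there lies 24.3 kcal/mol above the minimum at the product end of the path. The reaction as a whole comes out with a reaction energy of 15.1 kcal/mol in electronic energy between the minima at the two ends of the path at B3LYP-D3(BJ)/def2-SVP in the gas phase.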